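Two identical molecules meet here, each built on a carbon that carries a methyl group, an imine nitrogen and an amino group: `[H]/N=[C:2](/C)[NH2:4].[H]/[N:7]=[C:6](/C)N>>[H]/N=[C:2](/C)[C@@:6](C)(N)[NH:7][NH2:4]`. This step is classed by the bonds that change in it: a carbon-carbon bond forms, a nitrogen-nitrogen bond forms, a carbon-nitrogen bond breaks and a carbon-nitrogen double bond becomes a single bond; the other members are steps that start from two molecules, taken from a public data set and computed anew, that share this pattern. The class takes in which changing bonds share an atom and leaves out all else in a structure; in size the members go up to 10 non-hydrogen atoms. One molecule supplies C2 and N4: C2 carries a methyl group and an imine nitrogen, and N4 is its amino nitrogen, with two hydrogens. The partner supplies C6 and N7: C6 carries a methyl group and an amino group, and N7 is its imine nitrogen, with one hydrogen, doubly bonded to C6. Neither reacting carbon bears a hydrogen. The C2-N4 bond breaks, and N4 passes to the imine nitrogen of the partner, where the N7-N4 bond forms. In the same step the C6-C2 bond forms and C6-N7 drops to a single bond. At the saddle point C2, N4, N7 and C6 make up a ring of four atoms. The new C6-C2 bond joins the two molecules through their central carbons, and the new N7-N4 bond gives a chain of two nitrogens that ends in an amino group. C2 now bears its methyl group, its imine nitrogen and C6. C6 now bears four different groups, a methyl group, an amino group, N7 and C2, and is drawn with a defined configuration. Both barriers are electronic energies in the gas phase, counted from the separated molecules, on geometries from B3LYP-D3(BJ)/def2-SVP. From M06-2X/def2-TZVP to ωB97M-V/def2-TZVP this step's barrier goes from 95.2 kcal/mol to 93.6 kcal/mol: by -1.6 kcal/mol. The 44 steps of its class computed alike show -1.7 kcal/mol in the median for that change, eight of ten between -2.5 kcal/mol and -0.9 kcal/mol: this step lies inside that span. To estimate the barrier at ωB97M-V/def2-TZVP of a next step computed alike, take its barrier at M06-2X/def2-TZVP, add the median of the class and keep 0.8 kcal/mol as allowance; eight of ten or more of the counted steps lay inside. Two distances for this step: 1.6 kcal/mol between its barriers at M06-2X/def2-TZVP and at ωB97M-V/def2-TZVP as they stand, 0.1 kcal/mol once the median is added (93.5 kcal/mol): the latter is within the allowance. This step is itself among the 44 steps counted.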